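Start with what the forecaster could see, and what it could not. It had the structures, the bonds that change, the level, the medium and the question asked, and it had no number from the calculation. You are in the same seat now. Look at the reaction as drawn: `c1ccc([C:8]#[N+:3][S-:2])cc1.C1COC([C:9]#[CH:1])O1>>c1ccc(-[c:8]2[n:3][s:2][cH:1][c:9]2C2OCCO2)cc1`.

As drawn, from left to right, this step is a 1,3-dipolar cycloaddition of a nitrile sulfide to an alkyne.

Partner A is `[S-:2][N+:3]#[C:8]c1ccccc1`, which bears S2, N3 and C8, and partner B is `[CH:1]#[C:9]C1OCCO1`, which bears C1 and C9.

What can you read off these drawings? Partner A is a chain of three atoms, with a formal positive charge on N3 and a formal negative charge on S2. A phenyl ring hangs on C8. Partner B ends in C1, which carries a hydrogen, and its other alkyne carbon, C9, carries a five-membered ring with two oxygens in it. Which bonds must form? C8-C9 forms on one side and S2-C1 forms on the other. The product carries a new five-membered ring. The phenyl ring and the ring with the two oxygens stay on it as substituents, on neighbouring ring carbons.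

What would someone make of this from the structures alone? The forecaster reasoned that a reactive, high-energy dipole adding to an alkyne should close the ring in a strongly exothermic step. It concluded that such a step should have an early transition state. The geometry there would stay close to that of the separated partners, with the alkyne hardly bent and the dipole hardly distorted. It argued that so reactive a dipole should also keep the barrier above the complex of the two partners from growing large.

And the two new bonds? The forecaster reasoned that C8-C9 would be the shorter of the pair, joining two small atoms with help from polarisation at C9. It thought that S2-C1 would sit considerably longer, since a large and diffuse sulfur should bond productively over a long distance.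

Now for the calculation, beginning with the energy. Here the level is PBE0-D3(BJ)/def2-TZVP//B3LYP-D3(BJ)/def2-SVP in the gas phase, energies are told in electronic energy and a barrier is measured from the complex of the two partners, save where something else is named. The calculation gives the step a -84.2 kcal/mol reaction energy at PBE0-D3(BJ)/def2-TZVP//B3LYP-D3(BJ)/def2-SVP in the gas phase, in electronic energy, between the minima at the two ends of the path. How high is the pass on the way there? The optimised path has a barrier of 14.5 kcal/mol at PBE0-D3(BJ)/def2-TZVP//B3LYP-D3(BJ)/def2-SVP in the gas phase, in electronic energy, above the complex of the two partners. The blind forecast of 16.0 kcal/mol for the barrier in electronic energy above the complex of the two partners at PBE0-D3(BJ)/def2-TZVP//B3LYP-D3(BJ)/def2-SVP in the gas phase came out 1.5 kcal/mol too high, which counts as a hit.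

Turn next to the frontier orbitals of each partner. In partner A you find the HOMO of partner A at -5.7 eV at B3LYP-D3(BJ)/def2-SVP and the LUMO of partner A at -1.9 eV at B3LYP-D3(BJ)/def2-SVP. In partner B the computed values are the HOMO of partner B at -7.3 eV at B3LYP-D3(BJ)/def2-SVP and the LUMO of partner B at 0.6 eV at B3LYP-D3(BJ)/def2-SVP. Which pairing has the narrower gap? The gap from the HOMO of partner A to the LUMO of partner B at B3LYP-D3(BJ)/def2-SVP, 6.3 eV, is larger than the gap from the HOMO of partner B to the LUMO of partner A at B3LYP-D3(BJ)/def2-SVP, 5.4 eV.

Next comes the geometry of the saddle point. The optimised structure has a C8-C9 distance of 2.37 Å at the transition state. The forecast of 2.25 Å for C8-C9 came out 0.12 Å too short, which counts as a hit. At the sulfur end you see an S2-C1 distance of 2.66 Å. The forecast of 2.55 Å for S2-C1 came out 0.11 Å too short, which counts as a hit. The path finishes with a C8-C9 distance of 1.45 Å at the product end of the path and an S2-C1 distance of 1.72 Å.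

How far have the bonds come at the saddle point? The charges are IAO charges and the bond orders are of Wiberg's kind, in the IAO basis, at B3LYP-D3(BJ)/def2-SVP. For the two forming bonds the structure has a bond order of 0.22 for C8-C9 at the transition state and a bond order of 0.25 for S2-C1. The partners' own bonds carry a bond order of 2.17 for C8-N3 and a bond order of 2.60 for C9-C1. And the charge? Partner A has given up 0.07 e of charge at the transition state, and partner B has taken up 0.07 e of charge at the transition state. As a share of the whole change, C8-C9 has covered 18% of the way to its product bond order at the transition state, and S2-C1 has covered 20% of the way to its product bond order. On average the two forming bonds stand at 19% of their change in bond order. S2-C1 and C8-C9 are about equally far along at the transition state, and the calculation reports a synchronicity of 0.96 at the transition state. The path has a single stage. What kind of transition state is this, then? The blind forecast that the transition state would be early holds: this is an early transition state.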